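`[cH:2]1[cH:5][n:4][cH:9][nH:7]1`

All five members carry the same five-membered ring with two nitrogen atoms, and in each the reacting hydrogen H2 sits on C2, the ring carbon bonded to the nitrogen N7 that bears its own hydrogen. The neighbouring ring carbon C5 is bonded to the other nitrogen, N4, and C9 lies between the two nitrogens. The parent is `c1c[nH]cn1`, and its labelled reaction is `[cH:2]1[cH:5][n:4][cH:9][nH:7]1>>[CH2:5]1[N:4]=[CH:9][NH+:7]=[C-:2]1`.

What the members share can be read from that drawing. C2-H2 breaks and C5-H2 forms, and the three atoms C2, C5 and H2 make up a ring of three at the transition state. In the product C5 has four single bonds, C2 is drawn with a negative formal charge and N7 with a positive one. The bond C2-C5 drops to a single bond, and C2-N7 rises to a double bond. The product of the parent is `[C-]1=[NH+]C=NC1`.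

The place that varies is the group on C5, the atom that takes up the hydrogen. It is therefore directly on one reacting atom and one bond away from the other. As drawn, the members fall into groups by the atom attached to C5. In the hydrogen member that atom is hydrogen, and in the methyl member, `C[c:5]1[cH:2][nH:7][cH:9][n:4]1`, it is carbon. In the amino member, `N[c:5]1[cH:2][nH:7][cH:9][n:4]1`, it is nitrogen with a lone pair. In the hydroxy member, `O[c:5]1[cH:2][nH:7][cH:9][n:4]1`, and the methoxy member, `CO[c:5]1[cH:2][nH:7][cH:9][n:4]1`, it is oxygen. In the four substituted members C5 becomes a stereocentre in the product, as in `N[C@@H]1[C-]=[NH+]C=N1`.

A forecaster who saw only the structures ranked the barriers before any number was available. The forecaster reasoned that the order would depend on how readily each group moves from a ring carbon in a conjugated circuit to a saturated one. It also expected the group's handling of the charges in the bridged transition state to count, with C5 pictured as partly positive and C2 as partly negative. The methyl group was expected to give up essentially no conjugation and to release electrons toward C5, and the forecaster thought that this should put it at the bottom. The hydrogen member would come next as the plain reference. The two oxygen groups were expected to forfeit their conjugation with the ring, but the forecaster argued that their inductive pull would partly steady the negative charge on C2. The forecaster judged the methoxy group somewhat more polarisable and would place it just under hydroxy. The amino group was thought to have its lone pair most heavily invested in the ring, and the forecaster held that a nitrogen lone pair beside the negative C2 would be repulsive. It should then have the top barrier.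

For the energies that answer this, the level is ωB97M-V/def2-TZVP//B3LYP-D3(BJ)/def2-SVP in the gas phase and the energies are given in electronic energy, unless something else is named; a barrier is counted from the minimum at the reactant end of the path. On the ranking, the forecast that the barriers would rise in the order the methyl member, the hydrogen member, the methoxy member, the hydroxy member and the amino member does not hold: in rising order of the barrier: the methyl member, 61.3 kcal/mol, and the hydrogen member, 61.7 kcal/mol, and the amino member, 62.1 kcal/mol, about the same; the methoxy member, 64.1 kcal/mol, and the hydroxy member, 64.9 kcal/mol, about the same. Across the five, this level gives a range of 3.6 kcal/mol between the lowest and the highest value of the barrier in the series. At the level of the geometries the calculation gives a range of 4.1 kcal/mol between the lowest and the highest value of the barrier at B3LYP-D3(BJ)/def2-SVP in the series.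

What else changes from member to member along with the barrier? Now the reaction energies. The calculation gives, in rising order of the reaction energy in electronic energy between the minima at the two ends of the path at ωB97M-V/def2-TZVP//B3LYP-D3(BJ)/def2-SVP in the gas phase: the hydrogen member, 48.0 kcal/mol; the methyl member, 50.1 kcal/mol; the amino member, 54.2 kcal/mol; the methoxy member, 55.3 kcal/mol; the hydroxy member, 57.1 kcal/mol.

Among the five members, in every pair that differs in both, the lower barrier at ωB97M-V/def2-TZVP goes with the lower reaction energy between the minima at the two ends of the path.

The next quantity is how far the hydrogen has travelled at the saddle point. For what comes now, bond orders are Wiberg bond orders in the IAO basis and charges are IAO charges, at B3LYP-D3(BJ)/def2-SVP. For the bond to the receiving carbon the calculation gives, in rising order of the share of its change in bond order that C5-H2 has made at the transition state: the hydrogen member, 56%, and the methyl member, 57%, about the same; the methoxy member, 63%, and the amino member, 65%, and the hydroxy member, 65%, about the same.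

Among the five members, in every pair that differs in both, the lower barrier in electronic energy above the minimum at the reactant end of the path at ωB97M-V/def2-TZVP//B3LYP-D3(BJ)/def2-SVP in the gas phase goes with the smaller share of its change in bond order that C5-H2 has made at the transition state; in two further pairs the barrier differs though that share does not.

The bond that is given up can be asked about in the same way, member by member. In the parent, C2-H2 has covered 60% of the way to its product bond order at the transition state of the hydrogen member, and at the transition state of the hydrogen member, C2-H2 and C5-H2 are about equally far along. With a carbon group on C5, C2-H2 has covered 62% of the way to its product bond order at the transition state of the methyl member, and C2-H2 and C5-H2 are about equally far along at the transition state of the methyl member. For these two the calculation finds that the transition state of the hydrogen member is central and that the transition state of the methyl member is central. With nitrogen on C5, C2-H2 has covered 71% of the way to its product bond order at the transition state of the amino member, and the transition state of the amino member is late. For the two oxygen members, C2-H2 has covered 69% of the way to its product bond order at the transition state of the hydroxy member and C2-H2 has covered 67% of the way to its product bond order at the transition state of the methoxy member. In both of them the two bonds to H2 can be set side by side: at the transition state of the hydroxy member, C2-H2 and C5-H2 are about equally far along, and C2-H2 and C5-H2 are about equally far along at the transition state of the methoxy member. As to position on the path, the transition state of the hydroxy member is late and the transition state of the methoxy member is late.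

There remain the charges on the three atoms of the small ring. The migrating hydrogen and the carbon it leaves can be sampled at the two ends of the list of groups. The calculation puts 0.23 e on H2 at the transition state of the hydrogen member and -0.27 e on C2. For the methoxy group it puts 0.19 e on H2 at the transition state of the methoxy member and -0.25 e on C2. The atom that bears the varied group is C5. How much charge does it hold at the saddle point in each member? The calculation gives, in rising order of the charge on C5 at the transition state: the hydrogen member, -0.10 e; the methyl member, 0.06 e; the amino member, 0.13 e; the methoxy member, 0.22 e, and the hydroxy member, 0.23 e, about the same.

Among the five members, in every pair that differs in both, the lower barrier goes with the more negative charge on C5 at the transition state.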